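Which groups sit on or next to the reacting atoms in `COC[C:6]1=[C:2](C(F)(F)F)[C@@H:1]2CC[C@H:9]1[C:5]2=[O:8]>>COC[C:6]1=[CH:9]CC[CH:1]=[C:2]1C(F)(F)F.[C-:5]#[O+:8]`? Read them off with me.

The step drawn here, read from left to right, is a cheletropic loss of carbon monoxide from a cyclic ketone to a diene.

Start with C5, the carbonyl carbon of the ketone: it is bonded to O8 by a double bond and to C1 and C9 by single bonds. What stands on C1 and C9? Each carries one hydrogen, and the two are joined three ways: through C5, through two methylene carbons, and through C2 and C6. Count C1, C2, C6, C9 and the two methylene carbons, and you have a ring of six carbons. C2 and C6 share a double bond, with C2 bonded to C1 and C6 bonded to C9. The trifluoromethyl group stands on C2, and the methoxymethyl group stands on C6, attached through its methylene carbon.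

Now, which bonds change? C1-C5 breaks and C9-C5 breaks. C5 leaves with O8 as carbon monoxide, drawn with a triple bond, a formal minus charge on C5 and a formal plus charge on O8. In the ring that remains, C1-C2 rises to a double bond, C6-C9 rises to a double bond, and C2-C6 drops to a single bond.

One level serves throughout, B3LYP-D3(BJ)/def2-SVP, and the energies are electronic; each barrier stands above the reactant at its lowest located minimum; every structure stays as optimised in the gas phase; a solvent model changes the energy alone.

The barrier of this step is 34.6 kcal/mol in the gas phase, 36.1 kcal/mol in a conductor-like polarizable continuum model of acetonitrile: the change of medium shifts the barrier by +1.5 kcal/mol.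

With 453 steps of this class counted, the barrier shifts by a median of +1.9 kcal/mol, in eight of ten steps by +1.0 kcal/mol to +2.4 kcal/mol; this step is one of the counted; it lies within that span.

When a further step of the class is taken up, its barrier in the gas phase plus 1.9 kcal/mol stands for the one in the conductor-like model of acetonitrile; the margin on that is 0.9 kcal/mol (so far does the span reach from its median); no error of a continuum model is in that margin, only the spread of the shift.

On the present step 34.6 kcal/mol plus 1.9 kcal/mol comes out at 36.5 kcal/mol; the calculation in the conductor-like model of acetonitrile gives 36.1 kcal/mol; the gap, 0.4 kcal/mol, lies inside the margin; the barrier in the gas phase, left as it is, lies 1.5 kcal/mol from the value computed in the conductor-like model of acetonitrile.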